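All the forecaster had was a drawing of the step, the list of bonds that change, and the names of the method and the medium; it had no number from the calculation, neither an energy nor a distance.

The step as drawn is `CC(C)(C1OCCO1)[CH:1]=[O+:6][BH3-:5]>>CC(C)(C1OCCO1)[CH2:1][O:6][BH2:5]`. The step drawn here, read from left to right, is a hydride shift from boron to carbon in the Lewis adduct of a borane and a carbonyl compound.

Read the left side first. C1 is a carbonyl carbon with one hydrogen of its own, and it is doubly bonded to O6. O6 carries a formal plus charge and is bonded to B5, which carries a formal minus charge and holds three hydrogens, H5 among them. The next carbon along the chain has no hydrogen at all: it carries two methyl groups and a five-membered ring with two oxygen atoms.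

Now the right side. H5 has moved over to C1, so H5-C1 forms and B5-H5 breaks. C1 now carries two hydrogens and B5 keeps two. C1-O6 drops to a single bond, and the formal charges on O6 and B5 are gone. Both C1 and B5 are bonded to O6 on both sides of the arrow.

From these structures the forecaster reasoned that oxygen bound to boron should make C1 strongly electrophilic. It thought the hydrogens on the negatively charged boron would be hydridic. The forecaster judged that a charge-separated adduct should collapse into a neutral product with a strong carbon-hydrogen bond and a strong oxygen-boron bond. The forecaster concluded that the step should be strongly downhill. The forecaster argued that the heavily substituted carbon beside C1 should slightly hinder the hydride on its way to C1. It reasoned that this group should also leave C1 a weaker electrophile than in the simplest aldehyde complexes. The forecaster expected a barrier somewhat above those of such complexes. It reasoned that so strongly downhill a step should have an early transition state. The forecaster pictured B5-H5 only moderately stretched from its normal length at that point. It expected H5-C1 to be still long and far from complete.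

Turn now to the calculation. Unless the sentence names something else, read every energy as electronic energy at ωB97M-V/def2-TZVP on geometries from B3LYP-D3(BJ)/def2-SVP in the gas phase and every barrier as measured from the minimum at the reactant end of the path.

Begin with the two ends of the path: the calculation has a reaction energy that comes to -38.3 kcal/mol between the minima at the two ends of the path, in electronic energy at ωB97M-V/def2-TZVP//B3LYP-D3(BJ)/def2-SVP in the gas phase. Between those ends lies the transition state, and the climb to it comes out as a barrier of 13.3 kcal/mol above the minimum at the reactant end of the path, in electronic energy at ωB97M-V/def2-TZVP//B3LYP-D3(BJ)/def2-SVP in the gas phase. The blind forecast of 8.0 kcal/mol for the barrier in electronic energy above the minimum at the reactant end of the path at ωB97M-V/def2-TZVP//B3LYP-D3(BJ)/def2-SVP in the gas phase came out 5.3 kcal/mol too low.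

Now the geometry, beginning with the bond that has to go. The optimised structure of the reactant has B5-H5 measuring 1.22 Å at the reactant end of the path. The transition state has B5-H5 measuring 1.24 Å at the transition state. The forecast of 1.37 Å for B5-H5 came out 0.13 Å too long.

The bond to ask about next is the new one on carbon. The product shows H5-C1 measuring 1.10 Å at the product end of the path, and the transition state shows H5-C1 measuring 2.11 Å at the transition state. The forecast of 1.48 Å for H5-C1 came out 0.63 Å too short.

How far have the bonds come at the transition state? The charges are IAO charges and the bond orders are of Wiberg's kind, in the IAO basis, at B3LYP-D3(BJ)/def2-SVP. The two bonds that carry H5 stand at an H5-C1 bond order of 0.06 at the transition state and a B5-H5 bond order of 0.88. The two bonds at O6 stand at a C1-O6 bond order of 1.53 and a B5-O6 bond order of 0.54. H5-C1 has covered 3% of the way to its product bond order, and B5-H5 has covered 8% of the way to its product bond order. The two forming and breaking bonds have made 6% of their change in bond order on average. Along the path the bonds change in one stage. On the overall look of the step, the blind forecast that the transition state would be early holds: this is an early transition state.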